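What can be read off the drawings before any energy is asked for? The diene `[CH2:2]=[CH:9]/[CH:4]=[CH:8]/Br` carries a bromine on C8, one of its two end carbons, while the other end, C2, is a plain methylene. The partner `C[C:1]1=[CH:7]CCC1=O` is a five-membered ring whose double bond runs between C1 and C7. C1 bears a methyl group and sits next to the ketone carbon. In the step C2-C1 forms and C8-C7 forms, through an endo ring of six reacting atoms, and the product is `C[C@@]12CC=C[C@H](Br)[C@@H]1CCC2=O`.

How high would one put the climb from this alone? The forecaster reasoned that the ketone should speed the addition relative to a plain alkene. It thought that the methyl group on C1 would push the barrier up, since C1 becomes a quaternary carbon. The bromine was thought to deactivate the diene slightly, and turning the diene into its reactive shape was expected to cost a little energy. For the reaction energy the forecaster reasoned that trading two pi bonds for two sigma bonds should release much energy, but that the fused rings, the quaternary carbon and the lost conjugation would take some of it back.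

What has to be fixed before a number means anything? The convention: the level is ωB97M-V/def2-TZVP//B3LYP-D3(BJ)/def2-SVP in the gas phase and the energies are given in electronic energy, unless something else is named; a barrier is counted from the separated molecules. At the saddle point the calculation finds a barrier of 20.6 kcal/mol in electronic energy above the separated molecules at ωB97M-V/def2-TZVP//B3LYP-D3(BJ)/def2-SVP in the gas phase. The blind forecast of 26.0 kcal/mol for the barrier in electronic energy above the separated molecules at ωB97M-V/def2-TZVP//B3LYP-D3(BJ)/def2-SVP in the gas phase was 5.4 kcal/mol too high. For the whole step the computed value is a reaction energy of -38.8 kcal/mol in electronic energy between the separate, relaxed molecules of the two sides at ωB97M-V/def2-TZVP//B3LYP-D3(BJ)/def2-SVP in the gas phase. On that count, the blind forecast of -32.0 kcal/mol for the reaction energy in electronic energy between the separate, relaxed molecules of the two sides at ωB97M-V/def2-TZVP//B3LYP-D3(BJ)/def2-SVP in the gas phase was 6.8 kcal/mol too high.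

Is that the only barrier this saddle point has? Vibrations come next: going from electronic energy to electronic energy with zero-point energy at B3LYP-D3(BJ)/def2-SVP in the gas phase raises the barrier, counted from the separated molecules, by 2.0 kcal/mol. With thermal terms, going from electronic energy to enthalpy at B3LYP-D3(BJ)/def2-SVP in the gas phase moves the barrier, counted from the separated molecules, by 0.9 kcal/mol, which counts as about the same. The free energy of activation is the difference in free energy between the transition state and its reference, with enthalpy and entropy both counted at a stated temperature and standard state. Here going from electronic energy to free energy (harmonic, 1 atm) at B3LYP-D3(BJ)/def2-SVP in the gas phase raises the barrier, counted from the separated molecules, by 16.2 kcal/mol. How are the low modes handled? With the other treatment, going from electronic energy to free energy (low modes after Grimme, 1 atm) at B3LYP-D3(BJ)/def2-SVP in the gas phase raises the barrier, counted from the separated molecules, by 16.5 kcal/mol. Which standard state is meant? With the harmonic treatment the result is a barrier of 34.9 kcal/mol in free energy (harmonic, 1 M) above the separated molecules at ωB97M-V/def2-TZVP//B3LYP-D3(BJ)/def2-SVP in the gas phase.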